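A: The step as drawn: `CC(C)[Si:3](C)(C)[N:2](C)[C:1](C)=[O:9]>>CC(C)[Si:3](C)(C)[O:9]/[C:1](C)=[N:2]/C`. The forecaster reasoned at once that Si3 would pass from N2 to O9 in a single concerted move, through a cycle of Si3, N2, C1 and O9.

B: What exactly is drawn on each side?

A: On the left, Si3 carries an isopropyl group and two methyl groups and is bonded to N2. N2 also carries a methyl group and is bonded to C1, which bears a methyl group and is double-bonded to O9. On the right, Si3 is bonded to O9, and C1 is double-bonded to N2. Si3-N2 breaks and Si3-O9 forms, while N2-C1 rises to a double bond and C1-O9 drops to a single bond. As drawn, from left to right, this step is a 1,3-shift of a silyl group from nitrogen to oxygen.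

B: How did the forecaster get from those structures to a barrier?

A: The forecaster pictured silicon as five-coordinate on the way, with N2 and O9 in the axial sites (a mistaken placement, as those sites lie opposite each other and a cycle this small can only span neighbouring ones). It reasoned that silicon would tolerate this well, so the migration should make no great demand.

B: And what pulled against that?

A: The forecaster thought the small cycle would be costly. It argued that silicon's long bonds would have to bridge N2 and O9 across it. It expected the isopropyl and methyl groups on silicon to push the barrier up mildly. The forecaster judged that these opposing effects would decide the height of the barrier.

B: Which distances did that picture call for?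

A: The forecaster expected both contacts to silicon to be stretched beyond their normal lengths. It expected the one to N2 to be the longer of the two.

B: And the position of the transition state along the path?

A: The forecaster reasoned that silicon-oxygen bonding would be strong. It concluded that the transition state should be symmetric and central.

B: On to the calculation, then. What sort of saddle point does it find?

A: The optimised structure has a single imaginary frequency of 168i cm-1. Of the stretching of the two forming and breaking bonds in the imaginary mode, Si3-O9 makes up 61%. Of the stretching of the two forming and breaking bonds in the imaginary mode, Si3-N2 makes up 39%.

B: Take the bond that breaks. Where does Si3-N2 stand?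

A: The calculation starts it at an Si3-N2 distance of 1.82 Å at the reactant end of the path, and the saddle point has an Si3-N2 distance of 2.03 Å at the transition state. The forecast of 2.10 Å for Si3-N2 is 0.07 Å longer than the calculated value and counts as a hit.

B: And the bond that forms?

A: Read backward, the path opens with an Si3-O9 distance of 1.72 Å at the product end of the path, and the saddle point has an Si3-O9 distance of 1.99 Å at the transition state. The forecast of 2.00 Å for Si3-O9 is 0.01 Å longer than the calculated value and counts as a hit. By bond order is meant the Wiberg bond order in the IAO basis, by charge the IAO charge, at B3LYP-D3(BJ)/def2-SVP.

B: Then how far have the bonds come?

A: Around silicon, the saddle point has a bond order of 0.41 for Si3-O9 at the transition state and a bond order of 0.46 for Si3-N2. In the unit of N2, C1 and O9, it has a bond order of 1.52 for N2-C1 and a bond order of 1.31 for C1-O9. Si3-O9 has covered 55% of the way to its product bond order, and Si3-N2 has covered 41% of the way to its product bond order. The two forming and breaking bonds have made 48% of their change in bond order on average. The blind forecast that the transition state would be central holds: the transition state is central.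

B: What do the charges on the three atoms around the migrating group look like?

A: The calculation places 1.16 e on Si3 at the reactant end of the path and 1.19 e on Si3 at the transition state. The nitrogen has -0.43 e on N2 at the reactant end of the path and -0.35 e on N2 at the transition state. The oxygen has -0.50 e on O9 at the reactant end of the path and -0.54 e on O9 at the transition state.

B: Now the energies. What is the footing?

A: Unless something else is named, an energy here is an electronic energy at ωB97M-V/def2-TZVP on geometries from B3LYP-D3(BJ)/def2-SVP in the gas phase, and a barrier is counted from the reactant at its lowest located minimum. The step carries a reaction energy in electronic energy between the separate, relaxed molecules of the two sides at ωB97M-V/def2-TZVP//B3LYP-D3(BJ)/def2-SVP in the gas phase that comes to 2.7 kcal/mol.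

B: Does the medium move the barrier?

A: Going from the gas phase to the SMD (solvation model based on density) continuum model of acetonitrile at B3LYP-D3(BJ)/def2-SVP, in electronic energy, moves the barrier, counted from the reactant at its lowest located minimum, by 0.4 kcal/mol, which counts as about the same. Going from the gas phase to the SMD (solvation model based on density) continuum model of toluene at B3LYP-D3(BJ)/def2-SVP, in electronic energy, moves the barrier, counted from the reactant at its lowest located minimum, by 0.1 kcal/mol, which counts as about the same.

B: And how high is the barrier itself, level by level?

A: With the saddle point and the minima on both sides kept as optimised at B3LYP-D3(BJ)/def2-SVP, the barrier in electronic energy above the reactant at its lowest located minimum in the gas phase comes to 17.8 kcal/mol at B3LYP-D3(BJ)/def2-SVP, 16.7 kcal/mol at B3LYP-D3(BJ)/6-31G(d), 16.2 kcal/mol at M06-2X/6-31G(d), 19.1 kcal/mol at ωB97X-D/6-311+G(d,p) and 15.6 kcal/mol at ωB97M-V/def2-TZVP. The blind forecast of 24.0 kcal/mol for the barrier in electronic energy above the reactant at its lowest located minimum at ωB97M-V/def2-TZVP//B3LYP-D3(BJ)/def2-SVP in the gas phase lies 8.4 kcal/mol over the calculated value.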